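Which groups sit at the reacting atoms? The reaction as drawn is `[BH3-:9][NH3+:5].COC[C:4](c1ccc(Cl)cc1)=[O:7]>>[BH2:9][NH2:5].COC[C@@H:4](c1ccc(Cl)cc1)[OH:7]`.

As drawn, from left to right, this step is a transfer of two hydrogens from an amine borane to a carbonyl group.

What does the amine borane carry? In `[BH3-:9][NH3+:5]`, B9 and N5 are joined by a bond drawn single, and each of the two atoms bears three hydrogens. B9 carries a formal negative charge and N5 a formal positive charge. H9 is the named hydrogen on B9, and H5 is the named hydrogen on N5. The molecule has no other atoms beyond these hydrogens, boron and nitrogen.

What does the carbonyl group carry? In `COC[C:4](c1ccc(Cl)cc1)=[O:7]`, C4 is double-bonded to O7 and has two further substituents. One is a benzene ring with a chlorine para to the point of attachment. The other is a methoxymethyl group, whose methylene carbon stands on C4. Neither C4 nor O7 bears a hydrogen.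

Which bonds change? Two bonds break: B9-H9 and H5-N5. Two bonds form: H9-C4 and H5-O7. H9 leaves B9 for C4, and H5 leaves N5 for O7. C4-O7 drops to a single bond. Neither the benzene ring nor the methoxymethyl group holds a bond that changes.

What is new in the products? The alcohol `COC[C@H:4]([OH:7])c1ccc(Cl)cc1` has a hydroxyl group on C4, and C4 now bears the former H9 as well; it is a stereocentre, drawn with one configuration. In `[BH2:9][NH2:5]`, the formal charges are gone, and B9 and N5 each bear two hydrogens.

On geometries from B3LYP-D3(BJ)/def2-SVP throughout: electronic energies in the gas phase, with barriers from the complex of the two partners.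

From the separated molecules this step's barrier at M06-2X/def2-TZVP reads 3.7 kcal/mol; they first bind to a complex 10.2 kcal/mol below them, and from that complex the barriers here are counted.

The barrier of this step: 13.9 kcal/mol at M06-2X/def2-TZVP; 16.2 kcal/mol at ωB97M-V/def2-TZVP; the move, +2.3 kcal/mol.

That move has a median of +2.3 kcal/mol in its class (155 steps computed alike) and runs from +1.7 kcal/mol to +2.9 kcal/mol in eight of ten: this step lies inside that span.

The barrier at M06-2X/def2-TZVP with the class's median added came within 0.6 kcal/mol of the barrier at ωB97M-V/def2-TZVP in eight of ten or more of these steps: allow for as much on a next step of the class.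

For this step the sum is 16.2 kcal/mol and the barrier at ωB97M-V/def2-TZVP 16.2 kcal/mol: 0.0 kcal/mol apart, within the allowance; without the median added the miss is 2.3 kcal/mol; this step is one of the 155 steps counted.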